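Notes to self on the allyl aryl ether `[CH2:7]=[CH:11][CH2:2][O:3][c:13]1[cH:12][cH:6][c:1](OCC)[cH:10][cH:8]1` going to the dienone `[CH2:2]=[CH:11][CH2:7][C@@H:12]1[CH:6]=[C:1](OCC)[CH:10]=[CH:8][C:13]1=[O:3]`. Start from the drawing. O3 sits on ring carbon C13 and carries the allyl chain through C2, with C11 in the middle and C7 at the open end. C12 is the ring carbon next to C13 and bears only a hydrogen. The ethoxy group sits on C1, across the ring from C13. In the step C12-C7 forms and O3-C2 breaks. C13-O3 rises to a double bond, and so does C2-C11. C11-C7 drops to a single bond. The allyl unit therefore ends up turned round, with C2 as its free end. The six atoms O3, C13, C12, C7, C11 and C2 make the ring at the transition state, and its shape is a chair.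

What would one guess from the structures alone? The forecaster reasoned that the barrier is set by the cost of disturbing the ring while the new carbon-carbon bond is only partly made. It reasoned that this cost is offset by an allylic carbon-oxygen bond that should be weak. The forecaster mistakenly thought the ethoxy group pushes electron density toward C12 (the group donates to its ortho and para positions, and C12 is meta to it), and so expected the climb to sit somewhat under that of the unsubstituted ether. For the reaction energy the forecaster argued that the ring's lost stabilisation would be largely repaid by the new carbonyl, the new carbon-carbon bond and the conjugation reaching the ethoxy oxygen, so it expected a step that runs downhill.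

Convention for the energies: barriers are counted from the reactant at its lowest located minimum; unless something else is named they are given in electronic energy, in the gas phase, at ωB97M-V/def2-TZVP//B3LYP-D3(BJ)/def2-SVP. For the climb from the ether to the chair saddle point the calculation gives a 38.0 kcal/mol barrier in electronic energy above the reactant at its lowest located minimum at ωB97M-V/def2-TZVP//B3LYP-D3(BJ)/def2-SVP in the gas phase. On the height of that climb, the blind forecast of 31.0 kcal/mol for the barrier in electronic energy above the reactant at its lowest located minimum at ωB97M-V/def2-TZVP//B3LYP-D3(BJ)/def2-SVP in the gas phase lies 7.0 kcal/mol under the calculated value. The dienone side comes with a reaction energy in electronic energy between the separate, relaxed molecules of the two sides at ωB97M-V/def2-TZVP//B3LYP-D3(BJ)/def2-SVP in the gas phase that comes to 5.3 kcal/mol. The blind forecast of -9.0 kcal/mol for the reaction energy in electronic energy between the separate, relaxed molecules of the two sides at ωB97M-V/def2-TZVP//B3LYP-D3(BJ)/def2-SVP in the gas phase lies 14.3 kcal/mol under the calculated value.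

Now the starting point of the count. Counting from the other available zero, I get a 38.0 kcal/mol barrier in electronic energy above the minimum at the reactant end of the path at ωB97M-V/def2-TZVP//B3LYP-D3(BJ)/def2-SVP in the gas phase.

Next, the same geometries with other levels: the barrier in electronic energy above the reactant at its lowest located minimum in the gas phase, always with the saddle point and the minima on both sides as optimised at B3LYP-D3(BJ)/def2-SVP, comes to 32.1 kcal/mol at B3LYP-D3(BJ)/def2-SVP, 30.4 kcal/mol at B3LYP-D3(BJ)/6-31G(d), 39.6 kcal/mol at M06-2X/6-31G(d), 36.6 kcal/mol at ωB97X-D/6-311+G(d,p) and 38.0 kcal/mol at ωB97M-V/def2-TZVP. Against the geometry's own level, in electronic energy in the gas phase, the change from B3LYP-D3(BJ)/def2-SVP to B3LYP-D3(BJ)/6-31G(d)//B3LYP-D3(BJ)/def2-SVP lowers the barrier, counted from the reactant at its lowest located minimum, by 1.7 kcal/mol. Then in electronic energy in the gas phase, the change from B3LYP-D3(BJ)/def2-SVP to M06-2X/6-31G(d)//B3LYP-D3(BJ)/def2-SVP raises the barrier, counted from the reactant at its lowest located minimum, by 7.5 kcal/mol. Also in electronic energy in the gas phase, the change from B3LYP-D3(BJ)/def2-SVP to ωB97X-D/6-311+G(d,p)//B3LYP-D3(BJ)/def2-SVP raises the barrier, counted from the reactant at its lowest located minimum, by 4.6 kcal/mol.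

Solvent models come at the end. For toluene, going from the gas phase to the SMD (solvation model based on density) continuum model of toluene at B3LYP-D3(BJ)/def2-SVP, in electronic energy, moves the barrier, counted from the reactant at its lowest located minimum, by 0.5 kcal/mol, which counts as about the same. For acetonitrile, going from the gas phase to a conductor-like polarizable continuum model of acetonitrile at B3LYP-D3(BJ)/def2-SVP, in electronic energy, lowers the barrier, counted from the reactant at its lowest located minimum, by 1.5 kcal/mol.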